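In `[H]/N=[CH:8]\[CH2:9][CH:4]=O>>N=[C:8]=[CH2:9].O=[CH2:4]`, C4-H8 forms, C8-H8 breaks and C9-C4 breaks. The class of this step gathers steps that start from one molecule, drawn from two public data sets and recomputed alike, in each of which, as here, a carbon-hydrogen bond forms, a carbon-carbon bond breaks, a carbon-hydrogen bond breaks and a carbon-carbon single bond becomes a double bond. For the class it counts which bonds change and which of them share an atom, nothing else in the molecule; no member has more than 10 non-hydrogen atoms.

The reactant is an open chain of three carbon atoms with a functional group at each end, an imine at one and an aldehyde at the other. C8 is the imine carbon: it carries H8, is double-bonded to a nitrogen that bears its own hydrogen, and is joined by a single bond to C9. C9 is the methylene carbon in the middle of the chain, with two hydrogens, and its second single bond runs to C4. C4 is the aldehyde carbon, with a double bond to oxygen and one hydrogen of its own. H8 travels between the two ends of the chain. At the saddle point C4, H8, C8 and C9 form a ring of four atoms. C9-C8 rises to a double bond. The products are formaldehyde, in which C4 now bears two hydrogens beside its oxygen, and a ketenimine, in which C8 stands between two double bonds, one to nitrogen and one to C9, and bears no hydrogen.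

The geometries come from B3LYP-D3(BJ)/def2-SVP; the barriers, electronic energies in the gas phase, count from the minimum at the reactant end of the path. From M06-2X/def2-TZVP to ωB97M-V/def2-TZVP this step's barrier goes from 81.5 kcal/mol to 82.4 kcal/mol: by +0.9 kcal/mol. The 309 steps of its class computed alike show +0.2 kcal/mol in the median for that change, eight of ten between -1.6 kcal/mol and +1.3 kcal/mol: this step lies inside that span. A small median move, +0.2 kcal/mol: the allowance is what to mind; for a next step of this class computed alike, add the class's median to its barrier at M06-2X/def2-TZVP and allow 1.8 kcal/mol either way for the barrier at ωB97M-V/def2-TZVP: in the class itself that held for eight of ten or more of the steps. On this step itself the barrier at M06-2X/def2-TZVP lies 0.9 kcal/mol from the one at ωB97M-V/def2-TZVP; the median added brings it to 81.7 kcal/mol, 0.7 kcal/mol away: within the allowance. The 309 steps counted include this step.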